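`CC(=O)O[C:5](C)(C)[C:9](=O)[N:1]=[N+:6]=[N-:7]>>CC(=O)O[C:5](C)(C)[N:1]=[C:9]=O.[N:6]#[N:7]`

`C[C:5](C)(C(=O)C(F)(F)F)[C:9](=O)[N:1]=[N+:6]=[N-:7]>>C[C:5](C)(C(=O)C(F)(F)F)[N:1]=[C:9]=O.[N:6]#[N:7]`

Taken from left to right as drawn, the one reaction is a Curtius rearrangement and so is the other.

The single change between the two structures: C5 carries an acetoxy group in the acetoxy member and a trifluoroacetyl group in the trifluoroacetyl member. The acetoxy group is joined to C5 through its ester oxygen, the trifluoroacetyl group through its ketone carbon. Each left-hand side is one molecule, an acyl azide: C5 is bonded to the carbonyl carbon C9, and C9 carries the chain N1, N6, N7. Each right-hand side is two molecules: an isocyanate, in which C5 carries N1 and N1 carries C9 with its oxygen, and dinitrogen, made of N6 and N7. In both reactions C5-N1 is a new bond. C5-C9 breaks. N1-N6 breaks. C9-N1 rises to a double bond. N6-N7 rises to a triple bond. The varied group stands directly on C5, an atom whose bonds change, on both sides of each reaction: in the azide C5 holds it alongside C9, in the isocyanate alongside N1.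

Neither the kind of energy nor the level changes: each number is an electronic reaction energy at B3LYP-D3(BJ)/def2-SVP; a difference of 1.0 kcal/mol or less is too close to call; above that, the lower reaction energy is the more negative or less positive one; for both members the reaction energy is taken between the separate, relaxed molecules of the two sides, right-hand side less left-hand side; in the solvent model no structure is relaxed again: reactants and products stand as optimised in the gas phase.

In the gas phase the acetoxy member shows a reaction energy of -46.8 kcal/mol, the trifluoroacetyl member one of -44.2 kcal/mol: the acetoxy member is lower in reaction energy by 2.6 kcal/mol.

Taken in a conductor-like polarizable continuum model of toluene, the reaction energy is -46.3 kcal/mol in the acetoxy member's case and -44.2 kcal/mol in the trifluoroacetyl member's; the acetoxy member's reaction energy is the lower of the two, by 2.1 kcal/mol.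

The difference, the trifluoroacetyl member's reaction energy less the acetoxy member's, is what a formal exchange would cost or give: the trifluoroacetyl member's reaction forwards together with the acetoxy member's backwards.

Between the gas phase and the conductor-like model of toluene the shifts in reaction energy are +0.5 kcal/mol for the acetoxy member, 0.0 kcal/mol for the trifluoroacetyl member; with its sign, the difference is +2.6 kcal/mol before and +2.1 kcal/mol after the change, 0.5 kcal/mol apart.

For 297 pairs from 203 reactions of the class, signs aside, the median is 0.3 kcal/mol for a reaction energy's shift and 0.2 kcal/mol for a difference's change, and 0.5 kcal/mol bounds the change in eight pairs out of ten; ranking is possible in the gas phase for 148 pairs: in the conductor-like model of toluene the ranking comes out the same in 139, opposite in none, too close to call in 9; this pair was itself counted.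

For a pair of the class that was not counted, take the difference as it stands in the gas phase and use that value in the conductor-like model of toluene: eight pairs out of ten stay within 0.5 kcal/mol; the lower member stays the lower in 139 of 148 pairs that can be ranked; one reaction energy alone shifts by 0.3 kcal/mol in the median, more than the 0.2 kcal/mol of a difference but short of double; the counts compare one setting with the other and give no verdict on the continuum model.

Held against that rule, this pair's difference changes by 0.5 kcal/mol, within the rule's 0.5 kcal/mol; the acetoxy member stays the lower member, in the gas phase and in the conductor-like model of toluene.

How often such an estimate holds was counted on some computed cases of the class; for further cases it may hold less often.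

With the geometries unchanged, a better level, ωB97M-V/def2-TZVP, gives gas-phase reaction energies of -56.3 kcal/mol for the acetoxy member and -53.8 kcal/mol for the trifluoroacetyl member.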